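On one side stands `CC(=O)Oc1ccc([C:8]#[N+:2][S-:5])cc1`. C8 carries a benzene ring with an acetoxy group at the opposite ring position, N2 is bonded to C8 and to S5, N2 bears the positive formal charge and S5 the negative one. On the other side stands `Cl[C:3]#[CH:7]`, with chlorine on C3 and hydrogen on C7. The product as drawn is `CC(=O)Oc1ccc(-[c:8]2[n:2][s:5][cH:7][c:3]2Cl)cc1`.

The step drawn here, read from left to right, is a 1,3-dipolar cycloaddition of a nitrile sulfide to an alkyne.

Which bonds must change between the two sides? Two bonds form. C8-C3 forms between the carbon bearing the aryl ring and the carbon bearing chlorine, and S5-C7 forms between sulfur and the carbon bearing hydrogen. The drawn product holds a five-membered ring with sulfur and nitrogen as neighbours.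

Where were the structures found? The saddle point and the minima on both sides were optimised at B3LYP-D3(BJ)/def2-SVP in the gas phase. Every other level named here is a single point on those geometries. What follows is electronic energy at B3LYP-D3(BJ)/def2-SVP in the gas phase wherever nothing else is named, with each barrier counted from the separated molecules.

What does a single point at B3LYP/def2-SVP do to the barrier? In the calculation, set against B3LYP-D3(BJ)/def2-SVP, B3LYP/def2-SVP//B3LYP-D3(BJ)/def2-SVP raises the barrier, counted from the separated molecules, by 7.7 kcal/mol, both in electronic energy in the gas phase.

And a single point at M06-2X/def2-TZVP, with another functional and another basis set? For this single point, set against B3LYP-D3(BJ)/def2-SVP, M06-2X/def2-TZVP//B3LYP-D3(BJ)/def2-SVP raises the barrier, counted from the separated molecules, by 6.0 kcal/mol, both in electronic energy in the gas phase.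

How high is the barrier itself at each level? Computed at all three levels, the barrier in electronic energy above the separated molecules in the gas phase, always with the saddle point and the minima on both sides as optimised at B3LYP-D3(BJ)/def2-SVP, comes to 8.5 kcal/mol at B3LYP-D3(BJ)/def2-SVP, 16.1 kcal/mol at B3LYP/def2-SVP and 14.5 kcal/mol at M06-2X/def2-TZVP.

What lies between the two sides of the step as a whole? The calculation assigns the step a reaction energy in electronic energy between the separate, relaxed molecules of the two sides at B3LYP-D3(BJ)/def2-SVP in the gas phase that comes to -83.5 kcal/mol. Next stands a reaction energy in electronic energy between the separate, relaxed molecules of the two sides at B3LYP/def2-SVP//B3LYP-D3(BJ)/def2-SVP in the gas phase that comes to -75.5 kcal/mol. The last of the three entries is a reaction energy in electronic energy between the separate, relaxed molecules of the two sides at M06-2X/def2-TZVP//B3LYP-D3(BJ)/def2-SVP in the gas phase that comes to -83.5 kcal/mol.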